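Structures as drawn: `C/[N+:7]([CH2-:4])=[CH:9]/[C:8](C)=O.C1CC1[CH:2]=[CH2:3]>>C[N:7]1[CH2:4][CH2:3][C@@H:2](C2CC2)[C@@H:9]1[C:8](C)=O`. C9 carries an acetyl group, with C8 as its carbonyl carbon. C4 is a bare methylene with the formal negative charge. N7 sits between C4 and C9, bears a methyl group and has the formal positive charge. On the alkene, C2 bears a cyclopropyl group and C3 is a terminal methylene. C9-C2 and C4-C3 are the two bonds that form. The product has a five-membered ring with the nitrogen in it. The step drawn here, read from left to right, is a 1,3-dipolar cycloaddition of an azomethine ylide to an alkene. The transition state here is endo, with the acetyl carbonyl group s-cis to the N7-C9 double bond.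

The forecaster reasoned that the alkene carried no acceptor and that the ketone partly stabilised the ylide, and it thought both would raise the barrier. The forecaster argued that two new carbon-carbon sigma bonds would replace one pi bond and the delocalised system of the ylide. It expected a neutral closed-shell ring to replace a high-energy dipole, so the step should run strongly downhill. The loss of the acetyl conjugation should temper that somewhat.

What follows is electronic energy at ωB97M-V/def2-TZVP on geometries from B3LYP-D3(BJ)/def2-SVP in the gas phase, with each barrier counted from the separated molecules, wherever nothing else is named. The calculation comes to a barrier of 6.0 kcal/mol at ωB97M-V/def2-TZVP//B3LYP-D3(BJ)/def2-SVP in the gas phase, in electronic energy, above the separated molecules. On the height of the climb, the blind forecast of 16.0 kcal/mol for the barrier in electronic energy above the separated molecules at ωB97M-V/def2-TZVP//B3LYP-D3(BJ)/def2-SVP in the gas phase came out 10.0 kcal/mol too high.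

Now the kinds of energy, one at a time. With zero-point energy included, the saddle point has a barrier of 7.5 kcal/mol at ωB97M-V/def2-TZVP//B3LYP-D3(BJ)/def2-SVP in the gas phase, in electronic energy with zero-point energy, above the separated molecules. The enthalpy of activation is the heat content of the saddle point minus that of the starting molecules, with vibrational, rotational and translational energy and the pressure-volume term included. Enthalpy brings a barrier of 6.9 kcal/mol at ωB97M-V/def2-TZVP//B3LYP-D3(BJ)/def2-SVP in the gas phase, in enthalpy, above the separated molecules. Harmonic free energy yields a barrier of 20.5 kcal/mol at ωB97M-V/def2-TZVP//B3LYP-D3(BJ)/def2-SVP in the gas phase, in free energy (harmonic, 1 atm), above the separated molecules. The Grimme treatment of the low modes gives a barrier of 21.0 kcal/mol at ωB97M-V/def2-TZVP//B3LYP-D3(BJ)/def2-SVP in the gas phase, in free energy (low modes after Grimme, 1 atm), above the separated molecules. Switching the standard state, the harmonic treatment arrives at a barrier of 18.6 kcal/mol at ωB97M-V/def2-TZVP//B3LYP-D3(BJ)/def2-SVP in the gas phase, in free energy (harmonic, 1 M), above the separated molecules. The Grimme version of that one is a barrier of 19.1 kcal/mol at ωB97M-V/def2-TZVP//B3LYP-D3(BJ)/def2-SVP in the gas phase, in free energy (low modes after Grimme, 1 M), above the separated molecules.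

Then the other zero, the complex of the two partners. Counted from there, the saddle point stands at a barrier of 11.5 kcal/mol at ωB97M-V/def2-TZVP//B3LYP-D3(BJ)/def2-SVP in the gas phase, in electronic energy, above the complex of the two partners. For free energy from that same complex, I note a barrier of 14.6 kcal/mol at ωB97M-V/def2-TZVP//B3LYP-D3(BJ)/def2-SVP in the gas phase, in free energy (harmonic, 1 M), above the complex of the two partners. Counted from the complex of the two partners the barrier in electronic energy at B3LYP-D3(BJ)/def2-SVP in the gas phase is 7.1 kcal/mol higher than counted from the separated molecules. The depth of the complex is no sharp number here: in a double-zeta basis close partners borrow each other's basis functions, and that lowers both the complex and the transition state by a few kcal/mol against the separated molecules.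

Now where the step leads. The path ends with a -48.6 kcal/mol reaction energy at ωB97M-V/def2-TZVP//B3LYP-D3(BJ)/def2-SVP in the gas phase, in electronic energy, between the minima at the two ends of the path. The geometry method has a -41.5 kcal/mol reaction energy at B3LYP-D3(BJ)/def2-SVP in the gas phase, in electronic energy, between the minima at the two ends of the path. The free molecules show a -56.8 kcal/mol reaction energy at ωB97M-V/def2-TZVP//B3LYP-D3(BJ)/def2-SVP in the gas phase, in electronic energy, between the separate, relaxed molecules of the two sides. The blind forecast of -48.0 kcal/mol for the reaction energy in electronic energy between the separate, relaxed molecules of the two sides at ωB97M-V/def2-TZVP//B3LYP-D3(BJ)/def2-SVP in the gas phase came out 8.8 kcal/mol too high.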